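Student: For the step `C/[N+:4]([O-:6])=[CH:9]/C#N.C[N:7]=[CH2:2]>>C[N:4]1[O:6][N:7](C)[CH2:2][C@@H:9]1C#N`, how high is the barrier, and how far does that number differ from one level of theory to the next?

Tutor: Begin with the bonds. Two bonds have to be made: C9-C2, which joins the carbon bearing the cyano group to the methylene end of the imine, and O6-N7, which joins the oxygen of the dipole to the nitrogen of the imine. Meanwhile C9-N4 drops to a single bond, and C2-N7 drops to a single bond. On the left, N4 carries a formal positive charge and O6 a formal negative charge; the product as drawn carries no formal charges. As drawn, from left to right, this step is a 1,3-dipolar cycloaddition of a nitrone to an imine. This way round is one of two ways in which these two partners could add; calculation alone does not settle which way such partners take in an experiment.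

Now look at the pass between the two sides. At the saddle point the reacting atoms form a ring of five atoms, and its shape is exo. That saddle point and the minima on both sides were optimised at B3LYP-D3(BJ)/def2-SVP, the geometry's own level. Each other level here is a single point on those geometries. Three questions are open. How high is the barrier at the geometry's own level? What do the other levels give for it? How far does each stand from the first?

The setting, unless another is named: electronic energy, B3LYP-D3(BJ)/def2-SVP, the gas phase, with a barrier measured from the separated molecules. The saddle point stands at an 18.2 kcal/mol barrier in electronic energy above the separated molecules at B3LYP-D3(BJ)/def2-SVP in the gas phase. A single point with a second basis set gives the step a 23.1 kcal/mol barrier in electronic energy above the separated molecules at B3LYP-D3(BJ)/def2-TZVP//B3LYP-D3(BJ)/def2-SVP in the gas phase. A single point with another functional and another basis set gives it a 21.7 kcal/mol barrier in electronic energy above the separated molecules at M06-2X/6-311+G(d,p)//B3LYP-D3(BJ)/def2-SVP in the gas phase.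

What about the two ends of the step? The geometry's own level assigns the step a 4.4 kcal/mol reaction energy in electronic energy between the separate, relaxed molecules of the two sides at B3LYP-D3(BJ)/def2-SVP in the gas phase. The second basis set brings a 9.3 kcal/mol reaction energy in electronic energy between the separate, relaxed molecules of the two sides at B3LYP-D3(BJ)/def2-TZVP//B3LYP-D3(BJ)/def2-SVP in the gas phase. The remaining level brings a -1.7 kcal/mol reaction energy in electronic energy between the separate, relaxed molecules of the two sides at M06-2X/6-311+G(d,p)//B3LYP-D3(BJ)/def2-SVP in the gas phase.

Return now to the barrier, and set each single point against the geometry's own level, in the same order. Going from B3LYP-D3(BJ)/def2-SVP to B3LYP-D3(BJ)/def2-TZVP//B3LYP-D3(BJ)/def2-SVP, in electronic energy in the gas phase, raises the barrier, counted from the separated molecules, by 4.9 kcal/mol. Likewise, going from B3LYP-D3(BJ)/def2-SVP to M06-2X/6-311+G(d,p)//B3LYP-D3(BJ)/def2-SVP, in electronic energy in the gas phase, raises the barrier, counted from the separated molecules, by 3.5 kcal/mol.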